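In `Clc1ccccc1/[CH:2]=[CH:3]/[CH2:5][N:7]=[N+:9]=[N-:4]>>Clc1ccccc1[C@H:2]([N:4]=[N+:9]=[N-:7])[CH:3]=[CH2:5]`, the bond to make is N4-C2 and the bond to break is N7-C5. The step drawn here, read from left to right, is a [3,3]-sigmatropic shift of an allylic azide (Winstein rearrangement). On the left stands `[N-:4]=[N+:9]=[N:7][CH2:5]/[CH:3]=[CH:2]/c1ccccc1Cl`, a three-carbon chain with an azide on one end and an aromatic ring on the other. C5 is a methylene carbon joined to C3 and to N7, the azide nitrogen bonded to carbon. C3 and C2 share the double bond, drawn trans, and each holds one hydrogen. C2 also holds the benzene ring, and that ring has a chlorine on the carbon next to the one joined to C2. In the azide, N7 is bonded to N9 and N9 to N4, with the formal negative charge drawn on N4, the free end. On the right stands `[CH2:5]=[CH:3][C@@H:2]([N:4]=[N+:9]=[N-:7])c1ccccc1Cl`, the isomer with the azide on the other end of the three-carbon chain. N4 is now the nitrogen bonded to carbon, and N7 is the free end with the formal negative charge. C2 is now a stereocentre, drawn as one configuration. C3-C2 drops to a single bond and C5-C3 rises to a double bond, which leaves C5 as a terminal methylene. The two levels differ in how the energy is computed, not in the structures: the geometries are those of B3LYP-D3(BJ)/def2-SVP; reaction energies are differences between the reactant and the product, each at its lowest located minimum; all energies are electronic energies in the gas phase. For this step the calculation gives a reaction energy of 2.6 kcal/mol at M06-2X/def2-TZVP and of 2.0 kcal/mol at ωB97M-V/def2-TZVP, a shift of -0.6 kcal/mol. Among the 108 steps counted for this class, the same change of level shifts the reaction energy by -0.7 kcal/mol in the median, by -1.0 kcal/mol to -0.1 kcal/mol in eight of ten; this step, one of those counted, lies inside that span. On a further step of the class, the estimate of the reaction energy at ωB97M-V/def2-TZVP is the value at M06-2X/def2-TZVP less 0.7 kcal/mol, give or take 0.6 kcal/mol, that span's farthest reach from its median; such a margin covers the move from one level to the other and says nothing of the error left at the second. Applied to this step, the rule turns 2.6 kcal/mol into 1.9 kcal/mol (less 0.7 kcal/mol), against 2.0 kcal/mol at ωB97M-V/def2-TZVP; the two values lie 0.1 kcal/mol apart, inside the margin.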